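I start with the drawing: `Fc1ccccc1[C:5]#[N+:7][S-:2].CO[C:8]#[CH:1]>>CO[c:8]1[s:2][n:7][c:5](-c2ccccc2F)[cH:1]1`. On the left, C5 carries a phenyl ring, and that ring has a fluorine on the carbon next to the one bonded to C5. C5 is triple-bonded to N7. N7 bears the formal plus charge and is bonded to S2, which bears the formal minus charge. In the partner, C8 carries the methoxy group through its oxygen, and C1 carries a hydrogen. I turn to the right side. The product has a five-membered ring. I walk round it: S2, N7, C5, C1, C8. So two new bonds form: C5-C1 and S2-C8. The methoxy group stays on C8, now bonded to S2. The fluorinated ring stays on C5, which stays bonded to N7. C5-N7 and C1-C8 are triple bonds on the left and ring bonds on the right.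

The step drawn here, read from left to right, is a 1,3-dipolar cycloaddition of a nitrile sulfide to an alkyne.

The structures of the saddle point and of the minima on both sides come from optimisation at B3LYP-D3(BJ)/def2-SVP. Every other level here is a single point on those structures. What I need to know is this. How high is the barrier? What is the reaction energy? How far do both numbers differ from level to level?

Unless something else is named, an energy here is an electronic energy at B3LYP-D3(BJ)/def2-SVP in the gas phase, and a barrier is counted from the separated molecules. For this step the calculation finds a barrier in electronic energy above the separated molecules at B3LYP-D3(BJ)/def2-SVP in the gas phase that comes to 8.1 kcal/mol. Between the two sides it has a -87.2 kcal/mol reaction energy in electronic energy between the separate, relaxed molecules of the two sides at B3LYP-D3(BJ)/def2-SVP in the gas phase.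

I change the basis set now and keep the rest, and this single point delivers a barrier in electronic energy above the separated molecules at B3LYP-D3(BJ)/6-31G(d)//B3LYP-D3(BJ)/def2-SVP in the gas phase that comes to 7.8 kcal/mol. For the two sides it carries a -88.7 kcal/mol reaction energy in electronic energy between the separate, relaxed molecules of the two sides at B3LYP-D3(BJ)/6-31G(d)//B3LYP-D3(BJ)/def2-SVP in the gas phase. In electronic energy in the gas phase, the change from B3LYP-D3(BJ)/def2-SVP to B3LYP-D3(BJ)/6-31G(d)//B3LYP-D3(BJ)/def2-SVP moves the barrier, counted from the separated molecules, by 0.2 kcal/mol, which counts as about the same.

I stay on that basis set for the next single point, and here I read a barrier in electronic energy above the separated molecules at B3LYP/6-31G(d)//B3LYP-D3(BJ)/def2-SVP in the gas phase that comes to 14.3 kcal/mol. The two sides stand at a -81.2 kcal/mol reaction energy in electronic energy between the separate, relaxed molecules of the two sides at B3LYP/6-31G(d)//B3LYP-D3(BJ)/def2-SVP in the gas phase. In electronic energy in the gas phase, the change from B3LYP-D3(BJ)/def2-SVP to B3LYP/6-31G(d)//B3LYP-D3(BJ)/def2-SVP raises the barrier, counted from the separated molecules, by 6.2 kcal/mol.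

One name remains, with another functional and another basis set, and on the same structures I get a barrier in electronic energy above the separated molecules at M06-2X/6-311+G(d,p)//B3LYP-D3(BJ)/def2-SVP in the gas phase that comes to 12.1 kcal/mol. The two sides come with a -85.5 kcal/mol reaction energy in electronic energy between the separate, relaxed molecules of the two sides at M06-2X/6-311+G(d,p)//B3LYP-D3(BJ)/def2-SVP in the gas phase. In electronic energy in the gas phase, the change from B3LYP-D3(BJ)/def2-SVP to M06-2X/6-311+G(d,p)//B3LYP-D3(BJ)/def2-SVP raises the barrier, counted from the separated molecules, by 4.0 kcal/mol.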